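The bonds at issue sit in one drawing: `CCCc1o/c(=N\c2ccccc2)sc1[C:2](C)=[O:1].[IrH+:7]<-1<-2<-3<-4<-5([N:5](S(=O)(c6ccc(cc6)C)=O)CC[NH2:6]1)<-[cH]1[cH]5[cH]4[cH-]2[cH]31>>CCCc1o/c(=N\c2ccccc2)sc1[C@H:2](C)[OH:1].[Ir+:7]<-1<-2<-3<-45(<-[cH]6[cH]4[cH]1[cH]3[cH-]62)[NH:6]CC[N:5]5S(c1ccc(cc1)C)(=O)=O`. In the drawing C2-H7 and O1-H6 form while Ir7-H7 and N6-H6 break. The ketone of this pair carries a methyl group on C2, and C2 is also bonded to a ring built from carbon, oxygen and sulfur atoms. That ring bears a propyl chain on the carbon beside its oxygen, and its carbon between oxygen and sulfur holds a doubly bonded nitrogen with a phenyl group. The step is the reduction of a carbonyl group by an iridium hydride and the amine bound beside it. On the metal side, N5 bears the sulfonyl group with its methyl-substituted benzene ring, N6 bears H6, and a chain of carbon atoms links the two nitrogens. Both geometries and energies come from the neural network potential OrbMol v2. In the starting complex Ir7 bears cyclopentadienyl and a tosylated ethylenediamine. In the final form as drawn, C2 is a stereocentre bonded to O1, the former H7, a methyl group and the ring.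

The drawing leaves several matters open. What overall charge does the metal complex carry? The charges drawn on the metal and on its ring cancel, and the complex is neutral. Do the partners stay together or part? The two molecules lie together as a single complex at the start and at the end. How do they lie against each other? In the arrangement computed, the aromatic ring on C2 faces the ring ligand of Ir7.

How far has each hydrogen travelled at the saddle point? At the saddle point the hydride lies nearer to carbon than to the metal but still bridges both, and the proton is on the move. The account of H7 runs through these lengths. In the starting form Ir7-H7 is 1.58 Å, at the top of the barrier 1.97 Å. C2-H7 is 1.22 Å at the top of the barrier and 1.10 Å in the final form. The angle Ir7-H7-C2 is 147° at the top of the barrier. The account of H6 follows. N6-H6 is 1.02 Å in the starting form and 1.17 Å at the top of the barrier. O1-H6 is 0.98 Å in the final form. The saddle-point length of O1-H6 is left out, as the method fixes it less well.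

What happens to the carbonyl group as both hydrogens arrive? O1-C2 measures 1.33 Å at the top of the barrier, against 1.22 Å in the starting form and 1.41 Å in the final form. How does the metal hold its nitrogens along the way? Ir7-N6 passes from 2.14 Å in the starting form to 2.08 Å at the top of the barrier and to 1.96 Å in the final form. Ir7-N5 runs from 2.09 Å in the starting form to 2.05 Å at the top of the barrier and to 2.00 Å in the final form.

What does the step cost in energy, and where does it end? OrbMol v2 aims to copy ωB97M-V/def2-TZVPD; a small network taught at this level on like steps corrected its electronic energies. Zero-point energy is missing from the electronic energies, and a hydrogen moves in this step. Barriers count from the starting minimum, in gas-phase electronic energy. The profile carries a 26.0 kcal/mol barrier. Just one starting conformer and arrangement of the partners was followed. Counted from the start, the final form is 7.9 kcal/mol higher. The same profile also holds an activation barrier of 18.1 kcal/mol for the way back.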